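A: Here is the step as drawn: `O=C[C:7](=[CH2:6])[CH2:1][O:8][C:9]#[N:4]>>O=C[C:7]([CH2:6][N:4]=[C:9]=[O:8])=[CH2:1]`. C1 is a methylene carrying O8, and O8 carries the cyano group, C9 triple-bonded to N4. C1 is joined to C7, which bears the aldehyde group, and C7 is double-bonded to the other methylene, C6.

B: So both reacting ends are methylene groups on the carbon with the aldehyde group. What has to change?

A: O8-C1 breaks and N4-C6 forms. C9-O8 rises to a double bond and N4-C9 drops to a double bond. C1-C7 rises to a double bond and C7-C6 drops to a single bond.

B: And what do you call that?

A: The step drawn here, read from left to right, is a [3,3]-sigmatropic rearrangement of an allylic cyanate or thiocyanate to an isocyanate or isothiocyanate.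

B: Where do the structures come from?

A: The saddle point and the minima on both sides were optimised at B3LYP-D3(BJ)/def2-SVP. At the saddle point the reacting atoms form a ring of six atoms. Every other level is a single point on those geometries.

B: Then two things are open. How high is the barrier at each level, and how far does each single point stand from the geometry's own level? Start with that level.

A: For the energies, the setting, unless another is named: electronic energy, B3LYP-D3(BJ)/def2-SVP, the gas phase; a barrier is measured from the reactant at its lowest located minimum. The calculation gives a 16.2 kcal/mol barrier in electronic energy above the reactant at its lowest located minimum at B3LYP-D3(BJ)/def2-SVP in the gas phase.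

B: What does M06-2X/6-31G(d) give for this saddle point?

A: That single point shows a 22.9 kcal/mol barrier in electronic energy above the reactant at its lowest located minimum at M06-2X/6-31G(d)//B3LYP-D3(BJ)/def2-SVP in the gas phase.

B: And ωB97M-V/def2-TZVP?

A: This single point comes to a 19.4 kcal/mol barrier in electronic energy above the reactant at its lowest located minimum at ωB97M-V/def2-TZVP//B3LYP-D3(BJ)/def2-SVP in the gas phase.

B: Now the reaction energies, in the same order.

A: The optimised minima give a reaction energy of -31.5 kcal/mol in electronic energy between the reactant and the product, each at its lowest located minimum at B3LYP-D3(BJ)/def2-SVP in the gas phase. The next single point shows a reaction energy of -25.6 kcal/mol in electronic energy between the reactant and the product, each at its lowest located minimum at M06-2X/6-31G(d)//B3LYP-D3(BJ)/def2-SVP in the gas phase. The remaining one comes to a reaction energy of -27.3 kcal/mol in electronic energy between the reactant and the product, each at its lowest located minimum at ωB97M-V/def2-TZVP//B3LYP-D3(BJ)/def2-SVP in the gas phase.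

B: Back to the barrier, then. What is the shift for the first of the two single points?

A: Going from B3LYP-D3(BJ)/def2-SVP to M06-2X/6-31G(d)//B3LYP-D3(BJ)/def2-SVP, in electronic energy in the gas phase, raises the barrier, counted from the reactant at its lowest located minimum, by 6.7 kcal/mol.

B: And for the second?

A: Going from B3LYP-D3(BJ)/def2-SVP to ωB97M-V/def2-TZVP//B3LYP-D3(BJ)/def2-SVP, in electronic energy in the gas phase, raises the barrier, counted from the reactant at its lowest located minimum, by 3.2 kcal/mol.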